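The groups on the reacting atoms can be read straight from the drawing: `CO/[CH:5]=[CH:1]/[CH:3]=[CH2:6].O=C1C=CC(=O)[CH:9]=[C:2]1Br>>CO[C@@H:5]1[CH:1]=[CH:3][CH2:6][C@:2]2(Br)C(=O)C=CC(=O)[C@H:9]12`. The step drawn here, read from left to right, is a Diels-Alder reaction.

The first molecule is an open chain of four carbons, C5, C1, C3 and C6, with double bonds at C1-C5 and C6-C3 and a single bond at C3-C1. A methoxy group sits on C5, joined through its oxygen. C1 and C3 carry one hydrogen each, and C6 is a bare methylene end. The second molecule is bromobenzoquinone, a six-membered ring with two carbonyl groups opposite each other and two ring double bonds. The double bond that reacts is C2-C9. C2 carries the bromine and C9 carries a hydrogen, and each of the two is bonded to a carbonyl carbon. The other ring double bond has a hydrogen on each of its carbons and stays as drawn.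

Two bonds form. C6-C2 forms between the methylene end and the carbon with the bromine. C5-C9 forms between the carbon with the methoxy group and the carbon with the hydrogen. C1-C5, C6-C3 and C2-C9 each drop to a single bond, and C3-C1 rises to a double bond. At the saddle point the reacting atoms form a ring of six atoms, and its shape is endo.

The product has a new six-membered ring, fused to the quinone ring along C2-C9. C5 now bears the methoxy group and a hydrogen, C2 bears the bromine and no hydrogen, and C9 keeps its hydrogen.

Electronic energies in the gas phase, barriers from the separated molecules; both levels on geometries from B3LYP-D3(BJ)/def2-SVP. 11.8 kcal/mol at M06-2X/def2-TZVP, 11.6 kcal/mol at ωB97M-V/def2-TZVP: this step's barrier moves by -0.2 kcal/mol between the two. The 3,831 steps of its class computed alike show +0.7 kcal/mol in the median for that change, eight of ten between -0.2 kcal/mol and +1.2 kcal/mol: this step lies at the lower edge of that span. In eight of ten or more of these steps the class's median, added to the barrier at M06-2X/def2-TZVP, gave the barrier at ωB97M-V/def2-TZVP to within 0.9 kcal/mol: on a next step of the class computed alike allow for that much. On this step itself 11.8 kcal/mol with the median added gives 12.5 kcal/mol, 0.9 kcal/mol from the 11.6 kcal/mol at ωB97M-V/def2-TZVP: within that allowance.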